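`C[CH2:6][OH:3].Fc1cccc([N:8]=[CH2:5])c1>>C[CH:6]=[O:3].Fc1cccc([NH:8][CH3:5])c1`

`C[CH2:6][OH:3].CC(C)[N:8]=[CH2:5]>>C[CH:6]=[O:3].CC(C)[NH:8][CH3:5]`

The pair shown is made of two reactions of a single class: from left to right as drawn, an uncatalysed transfer of two hydrogens from an alcohol to an imine each time.

The single change between the two structures is the group on N8: a 3-fluorophenyl ring in the 3-fluorophenyl member, an isopropyl group in the isopropyl member. The left-hand side of each reaction holds ethanol and an imine, whose double bond joins N8 to C5, a methylene end. The right-hand side of each holds acetaldehyde and a secondary amine, in which N8 carries the former H3 and C5 is a methyl carbon. In both members two new bonds stand on the right-hand side, H6-C5 and H3-N8. Two bonds of ethanol are lost, H6-C6 and O3-H3. C6-O3 rises to a double bond, and C5-N8 drops to a single bond. The changed group is bonded directly to N8 on both sides of each reaction: it sits on an atom whose bonds change. The atom that links it to N8 is a ring carbon in the 3-fluorophenyl member and the central carbon of the isopropyl group in the isopropyl member. The fluorine of the 3-fluorophenyl member stands further off, on the ring position meta to the carbon that bears N8.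

The structures of reactants and products were optimised once, in the gas phase, and both media use them; what is compared throughout is the electronic reaction energy at B3LYP-D3(BJ)/def2-SVP; lower means further towards the negative; at 1.0 kcal/mol or less apart, two reaction energies are too close to call; either member's reaction energy is a difference between the separate, relaxed molecules of the two sides: right-hand side less left-hand side.

The reaction energies in the gas phase are -15.6 kcal/mol (the 3-fluorophenyl member) and -9.2 kcal/mol (the isopropyl member): the 3-fluorophenyl member is lower in reaction energy by 6.4 kcal/mol.

In a conductor-like polarizable continuum model of acetonitrile, -16.4 kcal/mol is computed as the reaction energy of the 3-fluorophenyl member, -8.8 kcal/mol as that of the isopropyl member: the 3-fluorophenyl member is lower in reaction energy by 7.6 kcal/mol.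

Run the isopropyl member's reaction forwards and the 3-fluorophenyl member's backwards, on paper: the energy of that exchange is the isopropyl member's reaction energy less the 3-fluorophenyl member's.

On going from the gas phase to the conductor-like model of acetonitrile the reaction energy of the 3-fluorophenyl member shifts by -0.8 kcal/mol, the one of the isopropyl member by +0.4 kcal/mol; with its sign, the difference is +6.4 kcal/mol before and +7.6 kcal/mol after the change, 1.2 kcal/mol apart.

For 133 pairs from 123 reactions of the class, signs aside, the median is 0.6 kcal/mol for a reaction energy's shift and 0.5 kcal/mol for a difference's change, and 1.0 kcal/mol bounds the change in eight pairs out of ten; for the 91 pairs that can be ranked in the gas phase, the ranking in the conductor-like model of acetonitrile is the same in 89, reversed in none and too close to call in 2; that count includes this pair.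

Given a further pair from this class, the difference in the gas phase is kept as the estimate in the conductor-like model of acetonitrile, with 1.0 kcal/mol either way covering eight cases out of ten; in 89 of the 91 ranked pairs the lower member stays the same; single reaction energies are shifted more, but less than twice as much: 0.6 kcal/mol against 0.5 kcal/mol in the median; what is measured is the change of medium, not the error of the continuum model.

This pair: a change of 1.2 kcal/mol in the difference, outside the 1.0 kcal/mol that covers eight pairs in ten; the ranking is the same both times: the 3-fluorophenyl member lies lower in the gas phase and in the conductor-like model of acetonitrile.

How often such an estimate holds was counted on some computed cases of the class; for further cases it may hold less often.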